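The structures as drawn put a cyano group on one carbon end of the ylide and a methoxy group on one carbon of the alkene: `C/[N+:4]([CH2-:6])=[CH:5]/C#N.CO[C:1](C)=[CH2:3]>>CO[C@:1]1(C)[CH2:6][N:4](C)[C@@H:5](C#N)[CH2:3]1`. The step drawn here, read from left to right, is a 1,3-dipolar cycloaddition of an azomethine ylide to an alkene. In `C/[N+:4]([CH2-:6])=[CH:5]/C#N` the central atom is N4, which carries a methyl group and a formal positive charge. N4 is joined by a single bond to C6, a methylene carbon with a formal negative charge, and by a double bond to C5. C5 holds one hydrogen and the cyano group. In `CO[C:1](C)=[CH2:3]` the double bond runs between C1 and C3. C1 carries the methoxy group, bonded through its oxygen, and a methyl group, and it has no hydrogen. C3 is a methylene end with two hydrogens and no substituent. The drawing pairs the ends crosswise: C5, with its cyano group, meets the methylene end C3, and C6 meets C1, the carbon with the methoxy and methyl groups. The new bonds are C5-C3 and C6-C1, and C3-C1 and N4-C5 each drop to a single bond. The transition state of this step has the exo shape. Endo and exo go by the alkene's methyl group here, and not by its ether group. The product `CO[C@@:1]1(C)[CH2:3][C@H:5](C#N)[N:4](C)[CH2:6]1` is a saturated ring of five atoms with N4 as its one nitrogen, now free of formal charge and still bearing its methyl group. In that ring C5 bears the cyano group and a hydrogen, C1 bears the methoxy and methyl groups, and C3 and C6 are methylene links. Geometries from B3LYP-D3(BJ)/def2-SVP; on them electronic energies in the gas phase, barriers from the separated molecules. 10.6 kcal/mol at M06-2X/def2-TZVP, 10.1 kcal/mol at ωB97M-V/def2-TZVP: this step's barrier moves by -0.5 kcal/mol between the two. The class's own record, 61 steps computed alike: a median move of -0.3 kcal/mol, eight of ten from -0.7 kcal/mol to 0.0 kcal/mol: this step lies inside that span. The class's median move, -0.3 kcal/mol, is small: what counts on a next step of this class computed alike is the allowance: the barrier at M06-2X/def2-TZVP with the median added came within 0.4 kcal/mol of the barrier at ωB97M-V/def2-TZVP in eight of ten or more of these steps. Tried on this step: 10.3 kcal/mol expected, 10.1 kcal/mol found at ωB97M-V/def2-TZVP: off by 0.2 kcal/mol, inside the allowance.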